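Notes to self, starting at the reactant end, with every bond still as drawn. The reactant is `[H]/[O+:8]=[C-:9]\[CH2:1]C`: C9 carries the formal negative charge, O8 the formal positive one, and O8 has its own hydrogen. C9 is bonded to O8 on one side and to C1 on the other. C1 holds a methyl group, the hydrogen H1 and one further hydrogen. The product is `C/[CH:1]=[CH:9]/[OH:8]`, where the former H1 sits on C9, O8 is a plain hydroxyl oxygen, and a double bond is drawn between C1 and C9.

Reading the two drawings against each other: C1-H1 breaks and C9-H1 forms. That is a shift of H1 from one carbon to its direct neighbour. The drawn double bond C9-O8 drops to a single bond, and C9-C1 rises to a double bond. The reacting atoms C1, H1 and C9 form a ring of three atoms at the transition state.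

Questions to carry along the path. Where does H1 stand between its two carbons at each stop? Where in the stretch does the transition state lie? How high is the top? Does everything happen in a single sweep, or is there a pause on the way?

Conventions, said once so I can skip them afterwards: the bond orders are of Wiberg's kind, in the IAO basis and the charges are IAO charges. Also, energies are given in electronic energy at B3LYP-D3(BJ)/def2-SVP in the gas phase, unless something else is named, and a barrier is counted from the minimum at the reactant end of the path.

Stop one, near the start of the stretch. What to look at is the distance from H1 to C9 across the small triangle, set against the bond H1 still has to C1. In the calculation, 6% into the stretch of the path in which the bonds change, the electronic energy at B3LYP-D3(BJ)/def2-SVP in the gas phase stands at 5.3 kcal/mol above the minimum at the reactant end of the path; C9-H1 is 1.80 Å long (bond order 0.08), C1-H1 is 1.13 Å long (0.84).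

Next thing to look for is the top itself, and where H1 sits there relative to both carbons. On the computed path, 57% into that stretch the energy stands at 21.7 kcal/mol; C9-H1 is 1.30 Å long (bond order 0.48), C1-H1 is 1.35 Å long (0.42). As for its location, the transition state comes at 57% of the stretch of the path in which the bonds change, and judged by how far the bond changes have come, the transition state is central.

For each of the two bonds to H1 there is a halfway mark worth noting down. C1-H1 reaches half of its change at 55% of the stretch of the path in which the bonds change. C9-H1 reaches half of its change at 57% of that stretch. On the question of a pause, along the path the bonds change in one stage.

Stop three is on the product side of the top. Look again at the same two distances, and at which carbon now holds H1. Here 76% into the stretch of the path in which the bonds change, the electronic energy at B3LYP-D3(BJ)/def2-SVP in the gas phase stands at 14.6 kcal/mol above the minimum at the reactant end of the path; C9-H1 is 1.20 Å long (bond order 0.73), C1-H1 is 1.54 Å long (0.19).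

Last item is the height of the top as a single figure for the step. The path's own level yields a barrier of 21.7 kcal/mol in electronic energy above the minimum at the reactant end of the path at B3LYP-D3(BJ)/def2-SVP in the gas phase. A single-point energy on the same geometries comes out as a barrier of 22.2 kcal/mol in electronic energy above the minimum at the reactant end of the path at ωB97M-V/def2-TZVP//B3LYP-D3(BJ)/def2-SVP in the gas phase.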